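Study note on `N#CC[C:8]#[N+:9][S-:3].O=C/[CH:6]=[CH:4]/c1ccco1>>N#CC[C:8]1=[N:9][S:3][C@@H:6](C=O)[C@@H:4]1c1ccco1`, groups at the reacting atoms to begin with: C8 carries a cyanomethyl group, C4 carries a furan ring through the ring carbon next to its oxygen, and C6 carries the aldehyde group. The step drawn here, read from left to right, is a 1,3-dipolar cycloaddition of a nitrile sulfide to an alkene.

Left side: the nitrile sulfide `N#CC[C:8]#[N+:9][S-:3]` has the three-atom chain C8, N9, S3, with a triple bond between C8 and N9, a formal plus charge on N9 and a formal minus charge on S3. Its cyanomethyl group is the whole of the molecule beyond that chain. The partner `O=C/[CH:6]=[CH:4]/c1ccco1` is an aldehyde whose alkene carbons are C6 and C4, joined by a double bond and each bearing one hydrogen, with the aldehyde group and the furan ring drawn trans across that double bond.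

Right side: the single product `N#CC[C:8]1=[N:9][S:3][C@@H:6](C=O)[C@@H:4]1c1ccco1` is a five-membered ring of one sulfur, one nitrogen and three carbons. Two bonds form. The new bond C8-C4 joins the nitrile carbon to the alkene carbon bearing the furan ring. The new bond S3-C6 joins the sulfur to the alkene carbon bearing the aldehyde group. C4-C6 drops to a single bond. C8-N9 is drawn as a double bond in the product, and the formal charges on N9 and S3 are gone. C6 and C4 are stereocentres in the product, with their configurations as written in its structure.

Electronic energies in the gas phase are used throughout; each reaction energy is taken between the separate, relaxed molecules of the two sides; only the level of the energy changes: the geometries are those of B3LYP-D3(BJ)/def2-SVP. The reaction energy of this step is -44.6 kcal/mol at M06-2X/def2-TZVP, -52.0 kcal/mol at ωB97M-V/def2-TZVP; that is a shift of -7.4 kcal/mol. For this class (792 counted steps), the median shift is -6.0 kcal/mol, with eight of ten between -6.6 kcal/mol and -5.3 kcal/mol; this step is among those counted and lies under that span. As to a further step of the class, the estimate of the reaction energy at ωB97M-V/def2-TZVP is the value at M06-2X/def2-TZVP less 6.0 kcal/mol, usually to within 0.7 kcal/mol, as far as that span reaches from the median; such a margin covers the move from one level to the other and says nothing of the error left at the second. This step by the rule: -44.6 kcal/mol less 6.0 kcal/mol comes to -50.6 kcal/mol; the calculation at ωB97M-V/def2-TZVP has -52.0 kcal/mol, a gap of 1.4 kcal/mol, outside the margin.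

How often such an estimate holds was counted on some computed cases of the class; for further cases it may hold less often.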